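`[CoH:4]<-1(<-[C-:3]#[O+])(<-[C-]#[O+])(<-[C-]#[O+])<-[CH:1](=[CH2:5]1)Cc1[n+]([O-])c2c([n+]([O-])c1C(=O)OC)cc(C)c(C)c2`

Start at the pair of methyl groups on the benzene ring of this quinoxaline dioxide, cross to the pyrazine ring with its nitrogen oxides and methyl ester, then follow the methylene arm to the alkene carbons C1 and C5 and on to the cobalt, Co4: `[CoH:4]<-1(<-[C-:3]#[O+])(<-[C-]#[O+])(<-[C-]#[O+])<-[CH:1](=[CH2:5]1)Cc1[n+]([O-])c2c([n+]([O-])c1C(=O)OC)cc(C)c(C)c2>>[Co:4](<-[C-]#[O+])(<-[C-]#[O+])(<-[C-:3]#[O+])[CH2:5][CH2:1]Cc1c([n+](c2cc(c(cc2[n+]1[O-])C)C)[O-])C(OC)=O`. The step is a hydride shift from cobalt to the inner carbon of a bound alkene. At the start Co4 holds three carbon monoxide ligands. The same metal also holds H4 and the alkene. On Co4, C3 starts opposite H4. At the start the alkene lies across the line from Co4 to H4, so its turn is part of the climb. The origin of both energies and geometries is a neural network potential, OrbMol v2; OrbMol v2 approximates ωB97M-V/def2-TZVPD, and a small network trained at that level on similar steps corrected geometries and energies alike. The complex was taken as a singlet throughout. One arrangement of the ligands was computed.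

The forecaster had the drawing, the kind of step, the method and a note on the starting form, but no number. The forecaster reasoned that hydride migration itself was very easy on cobalt, as the hydrogen's spherical orbital bonds in any direction. The cost, in this thinking, lay mainly in losing the back-donation that held the alkene in its preferred orientation, along with a strong carbonyl that loosened the hydride only modestly, and the carbonyls had to shift as well. The forecaster took the product for an electron-short alkyl, probably propped up by its new bond, and judged the step about thermoneutral. The saddle was pictured as product-like only in a limited sense, with H4 staying by the cobalt while it bridged to C1. Delivery to the substituted carbon C1 put cobalt on the unhindered terminal C5 and favoured the linear alkyl, though the heteroaryl-methyl arm on C1 added a slight steric cost. The electron-poor ring, with its ester and oxide groups, seemed to pull weakly through the methylene and slightly strengthen back-bonding to the alkene. The forecaster settled on a barrier of moderate size, with the cobalt-hydrogen bond only slightly stretched at the saddle and the new carbon-hydrogen bond still long.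

The zero is the first minimum, with gas-phase electronic energy. The computation yields a barrier of 9.4 kcal/mol. The barrier belongs to a single initial conformer. The end minus the start comes to 0.2 kcal/mol, and the two count as level. Zero-point energy is not part of the electronic energies, and a hydrogen moves in this step. The forecast of 11.0 kcal/mol for the barrier ended up 1.6 kcal/mol too high.

Now follow the hydrogen. C1-H4 forms, and Co4-H4 and Co4-C1 pass into an agostic contact. At the top of the barrier C1-H4 is 1.67 Å, in the final form 1.17 Å. For C1-H4 at the transition state the guess stood at 1.70 Å, 0.03 Å too long. Co4-H4 goes from 1.47 Å through 1.49 Å at the top of the barrier to 1.73 Å. The guess for Co4-H4 at the saddle, 1.52 Å, ended up 0.03 Å too long. Then comes the carbon framework around the metal. In the starting form Co4-C1 is 2.07 Å, at the top of the barrier 2.10 Å, in the final form 2.22 Å. C1-C5 goes from 1.39 Å in the starting form to 1.41 Å at the top of the barrier and to 1.50 Å in the final form. At the top of the barrier Co4-C5 is 2.05 Å, in the final form 1.97 Å. Co4-C3 moves from 1.85 Å in the starting form to 1.80 Å at the top of the barrier and to 1.79 Å in the final form. Two angles complete the picture of the saddle point. At the top of the barrier the angle Co4-H4-C1 comes to 83°. The angle C5-Co4-H4 is 85° at the top of the barrier. The drawing leaves it out, but at the end H4 and C1 are still held by Co4, an agostic contact. The calculation did not choose which carbon ends on cobalt; the drawing set it.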